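`Fc1cccc([C@:8]23O[C@H:7]([CH:3]=[CH:5]2)[C:1](C(F)(F)F)=[C:6]3C(F)(F)F)c1>>Fc1cccc(-[c:8]2o[cH:7][c:1](C(F)(F)F)[c:6]2C(F)(F)F)c1.[CH:5]#[CH:3]`

`FC(F)(F)[C:1]1=[C:6](C(F)(F)F)[C@:8]2(c3ccccc3Cl)O[C@H:7]1[CH:3]=[CH:5]2>>FC(F)(F)[c:1]1[c:6](C(F)(F)F)[c:8](-c2ccccc2Cl)o[cH:7]1.[CH:5]#[CH:3]`

Each of the two reactions drawn here, read from left to right, is a retro-Diels-Alder loss of an alkyne from a 7-oxanorbornadiene to a furan.

What stays the same in the 3-fluorophenyl member and the 2-chlorophenyl member is the whole bicyclic core. C8 and C7 are the two bridgehead carbons, and an oxygen atom bridges them. A second bridge is a bare alkene: C5 is bonded to C8, C3 is bonded to C7, and each of these two carbons has one hydrogen. The third bridge is the alkene of C6 and C1, with C6 on C8 and C1 on C7, and each of these two carbons has a trifluoromethyl group. C7 has a hydrogen and C8 has the aryl ring.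

Two bonds break in both reactions, C8-C5 and C7-C3, and no bond forms between atoms that were apart. C3 and C5 leave as acetylene, in which C3-C5 is a triple bond. In the remaining skeleton, C8-C6 rises to a double bond, C1-C7 rises to a double bond, and C6-C1 drops to a single bond. The oxygen bridge becomes the ring oxygen of the furan, which has the aryl ring on C8, trifluoromethyl groups on C6 and C1, and a hydrogen on C7.

The one change is the aryl group on C8, an atom that loses a bond in the reaction, so this group stands directly on a reacting atom. In the 3-fluorophenyl member, the fluorine is meta to the bond to C8. In the 2-chlorophenyl member, the chlorine is ortho to it, on the ring carbon next to the one bonded to C8.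

One set of geometries, from B3LYP-D3(BJ)/def2-SVP, serves both levels; electronic energy and the gas phase hold for every barrier here; both members' barriers are counted from the reactant at its lowest located minimum; which barrier is the lower is said only for gaps over 1.0 kcal/mol.

At M06-2X/def2-TZVP one finds a barrier of 35.4 kcal/mol for the 3-fluorophenyl member and of 37.6 kcal/mol for the 2-chlorophenyl member; between the two lies a gap of 2.2 kcal/mol, the 3-fluorophenyl member being the lower.

For the 3-fluorophenyl member the barrier at ωB97M-V/def2-TZVP is 39.8 kcal/mol, for the 2-chlorophenyl member it is 41.7 kcal/mol: the 3-fluorophenyl member has the lower one, by 1.9 kcal/mol.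

Set against M06-2X/def2-TZVP, ωB97M-V/def2-TZVP moves the 3-fluorophenyl member's barrier by +4.4 kcal/mol and the 2-chlorophenyl member's by +4.1 kcal/mol; taken as the 2-chlorophenyl member's barrier less the 3-fluorophenyl member's, the gap is +2.2 kcal/mol at M06-2X/def2-TZVP and +1.9 kcal/mol at ωB97M-V/def2-TZVP, a move of 0.3 kcal/mol.

With 202 pairs of 157 reactions of this class counted, the same change of level moves a barrier by 3.9 kcal/mol in the median and a pair's gap by 0.2 kcal/mol, sizes without sign; eight of ten gaps move by 0.4 kcal/mol or less; 83 of the pairs have a gap that is called at M06-2X/def2-TZVP: at ωB97M-V/def2-TZVP the order is kept in 77 of these, turned round in none and too close to call in 6; this pair is among those counted.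

Should a further pair of this class come up, the gap at ωB97M-V/def2-TZVP is estimated as the gap at M06-2X/def2-TZVP, plus or minus 0.4 kcal/mol in eight cases of ten; against a gap's 0.2 kcal/mol, a barrier's own median move is 3.9 kcal/mol: twice as much or more; these numbers are on the change of level alone, not on how true either level is.

Here the gap moves by 0.3 kcal/mol and so lies within the 0.4 kcal/mol that eight of ten keep; the 3-fluorophenyl member has the lower barrier at M06-2X/def2-TZVP and at ωB97M-V/def2-TZVP alike: the order holds.

How often such an estimate holds was counted on some computed cases of the class; for further cases it may hold less often.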